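Exam question: follow the step `C=C/[CH:5]=[N+:8](/C)[CH2-:9].CO[C:1]#[CH:2]>>C=C[C@@H:5]1[N:8](C)[CH2:9][CH:2]=[C:1]1OC` from its reactant end to its product end, and state how high its barrier stands and where its transition state lies.

The bonds to be made are C5-C1 and C9-C2, and the drawing shows no bond that has to break outright. C5-N8 drops to a single bond, and C1-C2, a triple bond in the alkyne as drawn, is a double bond in the drawn product. In `C=C/[CH:5]=[N+:8](/C)[CH2-:9]`, C5 carries the vinyl group and is double-bonded to N8, which bears a methyl group and the positive formal charge; C9 is a methylene end on N8 and has the negative formal charge. In `CO[C:1]#[CH:2]`, C1 carries the methoxy group and is triple-bonded to C2, which bears one hydrogen. C5 and C9 are the two outer atoms of the chain C5, N8, C9, and C1 and C2 are the two atoms of the alkyne, so the two new bonds close a ring. In `C=C[C@@H:5]1[N:8](C)[CH2:9][CH:2]=[C:1]1OC` that ring has five atoms, C5, N8, C9, C2 and C1, with the vinyl group on C5, the methoxy group on C1 and the methyl group on N8.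

As drawn, from left to right, this step is a 1,3-dipolar cycloaddition of an azomethine ylide to an alkyne.

One convention serves the energies of this answer: barriers are counted from the complex of the two partners; unless something else is named they are given in electronic energy, in the gas phase, at B3LYP-D3(BJ)/def2-SVP. For the bonds, the bond orders are of Wiberg's kind, in the IAO basis.

How far apart do C5 and C1, and C9 and C2, stand on the climb, and at what energy? In the calculation, at 25% of the stretch of the path in which the bonds change the electronic energy at B3LYP-D3(BJ)/def2-SVP in the gas phase is 6.7 kcal/mol above the complex of the two partners, with C5-C1 at 2.47 Å (bond order 0.16), C9-C2 at 2.57 Å (0.18).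

Where does the transition state lie? On the computed path, the transition state lies at 28% of the stretch of the path in which the bonds change.

How high does that saddle point stand? The calculation gives a 6.8 kcal/mol barrier at B3LYP-D3(BJ)/def2-SVP in the gas phase, in electronic energy, above the complex of the two partners. Beside it stands a 6.8 kcal/mol barrier at ωB97M-V/def2-TZVP//B3LYP-D3(BJ)/def2-SVP in the gas phase, in electronic energy, above the complex of the two partners.

How far have the two forming bonds come there? Early or late is judged here by the bond orders: on average the two forming bonds have come 19% of their way at the transition state (early under 40%, late over 60%), which makes it early; the place on the way, in per cent of the stretch, is a second measure. The path runs in one stage.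

What do C5-C1 and C9-C2 show beyond the saddle point? The computed path has this: at 73% of the stretch of the path in which the bonds change the electronic energy at B3LYP-D3(BJ)/def2-SVP in the gas phase is 29.6 kcal/mol below the complex of the two partners, with C5-C1 at 1.83 Å (bond order 0.77), C9-C2 at 1.98 Å (0.80).

The path goes on beyond the point at 73% of that stretch: the energy there is still 50.7 kcal/mol above the minimum at the product end of the path. Overall, the step has a -80.3 kcal/mol reaction energy at B3LYP-D3(BJ)/def2-SVP in the gas phase, in electronic energy, between the minima at the two ends of the path.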